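`C[N+:4](C)([C@@H:2](C1CCC1)[CH:6]=[CH2:3])[O-:8]`

Two bonds are at stake here, C3-O8 and C2-N4, in the reaction `C[N+:4](C)([C@@H:2](C1CCC1)[CH:6]=[CH2:3])[O-:8]>>C[N:4](C)[O:8][CH2:3]/[CH:6]=[CH:2]\C1CCC1`. As drawn, from left to right, this step is a [2,3]-Meisenheimer rearrangement of an allylic amine oxide. The reactant is an amine oxide with a formal positive charge on N4 and a formal negative charge on O8, which is bonded to N4. N4 also carries two methyl groups and C2. As drawn, C2 is a stereocentre: it bears one hydrogen, a cyclobutyl group and a vinyl group, in which C6 is doubly bonded to the terminal methylene carbon C3. The product is a neutral molecule with no formal charges: N4 carries the two methyl groups and O8, and O8 is joined to C3, now a methylene carbon bonded to oxygen. On the product side, C3-O8 is the new bond and C2-N4 is gone. C3-C6 drops to a single bond. C6-C2 rises to a double bond. C2 is now an alkene carbon with one hydrogen and the cyclobutyl group, and it is no longer a stereocentre. As drawn, the new alkene is cis, with C3 and the cyclobutyl group on the same side of it. The comparison is of electronic energies in the gas phase; reaction energies are differences between the reactant and the product, each at its lowest located minimum; one set of geometries, optimised at B3LYP-D3(BJ)/def2-SVP, serves both levels. This step's reaction energy reads -16.2 kcal/mol at B3LYP-D3(BJ)/def2-SVP and -12.9 kcal/mol at B3LYP-D3(BJ)/def2-TZVP; the shift is +3.3 kcal/mol. Among the 91 steps counted for this class, the median shift is +3.5 kcal/mol, with eight of ten between +2.6 kcal/mol and +4.5 kcal/mol; this step is among those counted and lies inside that span. Given a further step of the class, the estimate of the reaction energy at B3LYP-D3(BJ)/def2-TZVP is the value at B3LYP-D3(BJ)/def2-SVP plus 3.5 kcal/mol, with a margin of 1.0 kcal/mol, as far as that span reaches from the median; such a margin covers the move from one level to the other and says nothing of the error left at the second. This step by the rule: -16.2 kcal/mol plus 3.5 kcal/mol comes to -12.7 kcal/mol; the calculation at B3LYP-D3(BJ)/def2-TZVP has -12.9 kcal/mol; the two values lie 0.2 kcal/mol apart, inside the margin; if the 3.5 kcal/mol is left out, the gap comes to 3.3 kcal/mol.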